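Start with what the drawing itself commits to: `O=[N+]([O-])c1cccc(/[C:8]([CH:3]=[CH2:1])=[CH:7]/[CH:9]=[C:5]=O)c1>>O=[N+]([O-])c1cccc([C:8]2=[CH:3][CH2:1][C:5](=O)[CH:9]=[CH:7]2)c1`. C5 is the central carbon of a ketene; it carries the oxygen and is joined to C9. C1 is the methylene end of a vinyl group whose other carbon is C3, and C3 is bonded to C8, which bears the nitrophenyl ring.

The step drawn here, read from left to right, is a six-electron ring closure of a dienylketene to a cyclohexa-2,4-dienone.

C1-C5 forms. C3-C1 drops to a single bond, C8-C3 rises to a double bond, C7-C8 drops to a single bond, C9-C7 rises to a double bond, and C5-C9 drops to a single bond. The ring of the drawn product has six members.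

That much is bookkeeping. What has to be known next? How high is the barrier, and what exactly does one quoted figure mean? Which kind of energy is being counted, and does the figure stay put when the level changes?

A figure needs its terms stated: unless something else is named, an energy here is an electronic energy at ωB97M-V/def2-TZVP on geometries from B3LYP-D3(BJ)/def2-SVP in the gas phase, and a barrier is counted from the minimum at the reactant end of the path. On those terms the calculation finds a 10.9 kcal/mol barrier in electronic energy above the minimum at the reactant end of the path at ωB97M-V/def2-TZVP//B3LYP-D3(BJ)/def2-SVP in the gas phase.

What does the zero-point energy do to that figure? The step shows a 10.8 kcal/mol barrier in electronic energy with zero-point energy above the minimum at the reactant end of the path at ωB97M-V/def2-TZVP//B3LYP-D3(BJ)/def2-SVP in the gas phase. Going from electronic energy to electronic energy with zero-point energy at B3LYP-D3(BJ)/def2-SVP in the gas phase moves the barrier, counted from the minimum at the reactant end of the path, by 0.1 kcal/mol, which counts as about the same.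

The enthalpy of activation is the heat content of the saddle point minus that of the starting minimum, with thermal motion and the pressure-volume term included. For this quantity the step has a 10.1 kcal/mol barrier in enthalpy above the minimum at the reactant end of the path at ωB97M-V/def2-TZVP//B3LYP-D3(BJ)/def2-SVP in the gas phase. Going from electronic energy to enthalpy at B3LYP-D3(BJ)/def2-SVP in the gas phase moves the barrier, counted from the minimum at the reactant end of the path, by 0.8 kcal/mol, which counts as about the same.

And the free energy, the figure usually quoted for a rate? Here the calculation arrives at a 12.0 kcal/mol barrier in free energy (harmonic, 1 atm) above the minimum at the reactant end of the path at ωB97M-V/def2-TZVP//B3LYP-D3(BJ)/def2-SVP in the gas phase. Going from electronic energy to free energy (harmonic, 1 atm) at B3LYP-D3(BJ)/def2-SVP in the gas phase raises the barrier, counted from the minimum at the reactant end of the path, by 1.1 kcal/mol.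

A sceptic asks next how the low vibrational modes are handled. With the treatment after Grimme, the step has an 11.7 kcal/mol barrier in free energy (low modes after Grimme, 1 atm) above the minimum at the reactant end of the path at ωB97M-V/def2-TZVP//B3LYP-D3(BJ)/def2-SVP in the gas phase. Going from electronic energy to free energy (low modes after Grimme, 1 atm) at B3LYP-D3(BJ)/def2-SVP in the gas phase moves the barrier, counted from the minimum at the reactant end of the path, by 0.8 kcal/mol, which counts as about the same.

What does the standard state do? The harmonic treatment gives a 12.0 kcal/mol barrier in free energy (harmonic, 1 M) above the minimum at the reactant end of the path at ωB97M-V/def2-TZVP//B3LYP-D3(BJ)/def2-SVP in the gas phase. The treatment after Grimme gives an 11.7 kcal/mol barrier in free energy (low modes after Grimme, 1 M) above the minimum at the reactant end of the path at ωB97M-V/def2-TZVP//B3LYP-D3(BJ)/def2-SVP in the gas phase.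

One question remains about the method: what happens when the structures stay fixed and only the energy evaluation changes? The barrier in electronic energy above the minimum at the reactant end of the path in the gas phase, always with the saddle point and the minima on both sides as optimised at B3LYP-D3(BJ)/def2-SVP, comes to 7.0 kcal/mol at B3LYP-D3(BJ)/def2-SVP, 7.2 kcal/mol at B3LYP/6-31G(d), 9.8 kcal/mol at M06-2X/6-31G(d), 6.1 kcal/mol at PBE0-D3(BJ)/def2-SVP and 10.9 kcal/mol at ωB97M-V/def2-TZVP.

How far does each of these sit from the level that supplied the geometries? Take them one at a time. Going from B3LYP-D3(BJ)/def2-SVP to B3LYP/6-31G(d)//B3LYP-D3(BJ)/def2-SVP, in electronic energy in the gas phase, moves the barrier, counted from the minimum at the reactant end of the path, by 0.2 kcal/mol, which counts as about the same. Next, going from B3LYP-D3(BJ)/def2-SVP to M06-2X/6-31G(d)//B3LYP-D3(BJ)/def2-SVP, in electronic energy in the gas phase, raises the barrier, counted from the minimum at the reactant end of the path, by 2.8 kcal/mol. Finally, going from B3LYP-D3(BJ)/def2-SVP to PBE0-D3(BJ)/def2-SVP//B3LYP-D3(BJ)/def2-SVP, in electronic energy in the gas phase, moves the barrier, counted from the minimum at the reactant end of the path, by 0.8 kcal/mol, which counts as about the same.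

Where does the step lead?

The step shows a reaction energy in electronic energy between the minima at the two ends of the path at B3LYP-D3(BJ)/def2-SVP in the gas phase that comes to -27.5 kcal/mol.

The path ends with a reaction energy in electronic energy between the minima at the two ends of the path at ωB97M-V/def2-TZVP//B3LYP-D3(BJ)/def2-SVP in the gas phase that comes to -28.2 kcal/mol.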